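The reactant `C[Si](C)(C)OC1=CCC(=O)OC1` is drawn as a six-membered ring that holds five carbon atoms and one oxygen atom. With its reacting atoms labelled, the same molecule is `C[Si](C)(C)O[C:4]1=[CH:8][CH2:1][C:2](=O)[O:6][CH2:9]1`. The trimethylsilyloxy group sits on C4, and C4 carries the ring double bond to C8. C8 bears one hydrogen and is joined to the methylene C1. C1 is bonded to C2, the carbonyl carbon of the ester group, and C2 also carries the ring oxygen O6. O6 is bonded to a second methylene, C9, and C9 is bonded to C4, which completes the ring. The products as drawn are the diene `C=CC(=C)O[Si](C)(C)C` and carbon dioxide `O=C=O`.

Comparing the two sides, C1-C2 breaks and C9-O6 breaks. Each of these bonds ends on a methylene, and C2 and O6 are neighbours in the ring, so the two breaks free the unit that leaves. O6-C2 rises to a double bond. C1-C8 rises to a double bond and C4-C9 rises to a double bond, while C8-C4 drops to a single bond. The four carbons C1, C8, C4 and C9 make up the chain of the diene, and the trimethylsilyloxy group stays on C4.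

As drawn, from left to right, this step is a retro-hetero-Diels-Alder loss of carbon dioxide from a 3,6-dihydro-2-pyranone to a diene.

The forecaster reasoned that six electrons would move around the ring, so a single transition state and a path of one stage should result. The forecaster pictured the two ring bonds as free to break out of step. To settle their order, the forecaster argued from the charge that each fragment could bear. Stretching C9-O6 should place negative charge on O6 and should leave positive charge spread over C9 and C8. That negative charge should be shared with the carbonyl oxygen. Stretching C1-C2 would instead place charge on a carbonyl carbon and a methylene, which the forecaster judged much less favourable, mistakenly taking that methylene to be unstabilised when it is in fact allylic. The forecaster concluded that C9-O6 would run ahead and that C1-C2 would follow in the same stage.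

The forecaster reasoned that two ring bonds would have to stretch before the gain from the diene and the two carbonyl bonds could be felt. The forecaster thought the silyloxy group on C4 would ease that cost somewhat. The forecaster assumed a reaction roughly thermoneutral in electronic energy, so the transition state should sit near the middle of the path.

Two things are now to be followed along the path: the energy and the state of the two ring bonds. For the energies that now enter, barriers are counted from the minimum at the reactant end of the path; unless something else is named they are given in electronic energy, in the gas phase, at B3LYP-D3(BJ)/def2-SVP. For the bonds, by bond order is meant the Wiberg bond order in the IAO basis, by charge the IAO charge.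

The place to look on the climb is the pair of ring bonds that end on the two methylenes. At 24% of the stretch of the path in which the bonds change the electronic energy at B3LYP-D3(BJ)/def2-SVP in the gas phase is 29.8 kcal/mol above the minimum at the reactant end of the path, with C1-C2 at 1.56 Å (bond order 0.90), C9-O6 at 1.88 Å (0.68).

Where on the path does the transition state lie? The transition state comes at 51% of the stretch of the path in which the bonds change. The blind forecast that the transition state would be central holds: judged by how far the bond changes have come, the transition state is central.

How high does it stand? The saddle point carries a barrier in electronic energy above the minimum at the reactant end of the path at B3LYP-D3(BJ)/def2-SVP in the gas phase that comes to 41.1 kcal/mol. Beside it stands a barrier in electronic energy above the minimum at the reactant end of the path at ωB97M-V/def2-TZVP//B3LYP-D3(BJ)/def2-SVP in the gas phase that comes to 47.0 kcal/mol. The blind forecast of 36.0 kcal/mol for the barrier in electronic energy above the minimum at the reactant end of the path at B3LYP-D3(BJ)/def2-SVP in the gas phase was 5.1 kcal/mol too low.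

Do the two ring bonds change together or one after the other? C9-O6 is half changed at 40% of the stretch of the path in which the bonds change, and C1-C2 is half changed at 61% of that stretch. Turning to the sequence, the blind forecast that C9-O6 would change before C1-C2 along the path holds: along the path C9-O6 changes before C1-C2. As for the form of the path, the forecast that the path would run in one stage holds: the path has a single stage.

Past the transition state, the same two ring bonds are the ones to read again. At 73% of the stretch of the path in which the bonds change the electronic energy at B3LYP-D3(BJ)/def2-SVP in the gas phase is 33.3 kcal/mol above the minimum at the reactant end of the path, with C1-C2 at 2.00 Å (bond order 0.31), C9-O6 at 2.36 Å (0.08). At 73% of that stretch the path is not yet at its end: the energy there lies 32.7 kcal/mol above the minimum at the product end of the path. The calculation gives a reaction energy in electronic energy between the minima at the two ends of the path at B3LYP-D3(BJ)/def2-SVP in the gas phase that comes to 0.6 kcal/mol.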